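`C[C:7]1(C)[CH:3]=[CH:9][CH:5]=[C:6](C=O)[S:1]1`

Two methyl groups sit on C7, the saturated ring carbon bonded to S1, and an aldehyde group sits on C6, the ring carbon on the other side of S1. The ring as drawn has six members, five carbons and one sulfur. Its two double bonds are C3-C9 and C5-C6, joined through C9-C5. The reaction as drawn is `C[C:7]1(C)[CH:3]=[CH:9][CH:5]=[C:6](C=O)[S:1]1>>C[C:7](C)=[CH:3]/[CH:9]=[CH:5]\[C:6](C=O)=[S:1]`. As drawn, from left to right, this step is a six-electron ring opening of a 2H-thiopyran, in which the bond from sulfur to the saturated ring carbon breaks, to an open-chain thiocarbonyl compound with a cis middle double bond. In the drawing S1-C7 breaks and S1-C6 rises to a double bond. C7-C3 and C9-C5 each rise to a double bond, while C3-C9 and C5-C6 each drop to a single bond.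

From the structures alone, the forecaster reasoned that the electrons would reorganize through a single pericyclic transition state with no intermediate, so that the path should run in one stage. It expected the two methyl groups on C7 to weaken S1-C7. The forecaster assumed that the aldehyde group on C6 would ease the forming carbon-sulfur double bond. Against this, the forecaster judged that such a double bond would be weak, and that the open form would lie above the ring. An uphill opening should place the transition state past the midpoint, and the forecaster concluded that it would be late. The forecaster reasoned that the barrier would come from the balance of the substituents' help and the weak double bond.

To turn to the calculation, unless something else is named, an energy here is an electronic energy at B3LYP-D3(BJ)/def2-SVP in the gas phase and a barrier is counted from the minimum at the reactant end of the path. Likewise, by bond order is meant the Wiberg bond order in the IAO basis.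

The bond to watch is S1-C7: 48% of the way along the stretch of the path in which the bonds change, the electronic energy at B3LYP-D3(BJ)/def2-SVP in the gas phase lies 20.5 kcal/mol above the minimum at the reactant end of the path; S1-C7 measures 2.41 Å (bond order 0.56). How far along the stretch does S1-C7 reach the midpoint of its change? S1-C7 has made half of its change by 53% of the stretch of the path in which the bonds change. Where does the transition state lie? The transition state is reached at 70% of that stretch. The climb to that transition state comes out in the calculation as a 30.2 kcal/mol barrier at ωB97M-V/def2-TZVP//B3LYP-D3(BJ)/def2-SVP in the gas phase, in electronic energy, above the minimum at the reactant end of the path. Alongside it stands a 22.7 kcal/mol barrier at B3LYP-D3(BJ)/def2-SVP in the gas phase, in electronic energy, above the minimum at the reactant end of the path. The blind forecast of 27.0 kcal/mol for the barrier in electronic energy above the minimum at the reactant end of the path at B3LYP-D3(BJ)/def2-SVP in the gas phase was 4.3 kcal/mol too high. Concerning the place of the saddle point on the path, the blind forecast that the transition state would be late holds: judged by how far the bond change has come at the transition state, 74% (under 40% early, over 60% late), the transition state is late; the per cent of the stretch says where it lies on the way, which is another measure. The blind forecast that the path would run in one stage holds: along the path the bonds change in one stage.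

For S1-C7 once more, 98% of the way along the stretch of the path in which the bonds change, the electronic energy at B3LYP-D3(BJ)/def2-SVP in the gas phase lies 21.3 kcal/mol above the minimum at the reactant end of the path; S1-C7 measures 2.89 Å (bond order 0.10). From the point at 98% of that stretch the energy has 3.7 kcal/mol yet to fall to the minimum at the product end of the path. The step comes with a reaction energy of 17.6 kcal/mol at B3LYP-D3(BJ)/def2-SVP in the gas phase, in electronic energy, between the minima at the two ends of the path.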